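Before anything else, look at what sits on the reacting atoms: `C1CC1[NH2+:7][BH3-:5].C/[N:6]=[CH:2]/c1ccco1>>C1CC1[NH:7][BH2:5].C[NH:6][CH2:2]c1ccco1`. On the left, N7 carries a three-membered carbon ring, H7 and B5, and it has a formal positive charge. B5 carries H5 and two further hydrogens, and it has a formal negative charge. In the other molecule, N6 bears a methyl group and is joined by a double bond to C2, and C2 holds one hydrogen and a five-membered ring with an oxygen in it.

What has to happen? H7-N7 breaks and H7-N6 forms. B5-H5 breaks and H5-C2 forms. That makes two bonds that form and two that break, and C2-N6 drops to a single bond. As drawn, from left to right, this step is a transfer of two hydrogens from an amine borane to an imine.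

Where do the structures come from? The saddle point and the minima on both sides were optimised at B3LYP-D3(BJ)/def2-SVP, and every other level here is a single point on those structures. So you have three questions. How high is the barrier at each level? What does each other level do to it? And what does the reaction energy come to at each one?

You need the ground rule before any number: unless something else is named, an energy here is an electronic energy at B3LYP-D3(BJ)/def2-SVP in the gas phase and a barrier is counted from the separated molecules.

Take the shifts first, one level at a time. With B3LYP-D3(BJ)/def2-SVP as the reference, M06-2X/6-311+G(d,p)//B3LYP-D3(BJ)/def2-SVP gives a barrier, counted from the separated molecules, that is 6.5 kcal/mol higher, in electronic energy in the gas phase. Now change the basis set: with B3LYP-D3(BJ)/def2-SVP as the reference, M06-2X/def2-TZVP//B3LYP-D3(BJ)/def2-SVP gives a barrier, counted from the separated molecules, that is 7.6 kcal/mol higher, in electronic energy in the gas phase. Then comes another functional on the basis set of the geometry's own level: with B3LYP-D3(BJ)/def2-SVP as the reference, PBE0-D3(BJ)/def2-SVP//B3LYP-D3(BJ)/def2-SVP gives a barrier, counted from the separated molecules, that is 1.8 kcal/mol lower, in electronic energy in the gas phase.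

Where do the barriers themselves stand? The calculation starts you from a barrier that comes to 8.6 kcal/mol above the separated molecules, in electronic energy at B3LYP-D3(BJ)/def2-SVP in the gas phase. The first single point gives a barrier that comes to 15.1 kcal/mol above the separated molecules, in electronic energy at M06-2X/6-311+G(d,p)//B3LYP-D3(BJ)/def2-SVP in the gas phase. The second gives a barrier that comes to 16.2 kcal/mol above the separated molecules, in electronic energy at M06-2X/def2-TZVP//B3LYP-D3(BJ)/def2-SVP in the gas phase. The third gives a barrier that comes to 6.8 kcal/mol above the separated molecules, in electronic energy at PBE0-D3(BJ)/def2-SVP//B3LYP-D3(BJ)/def2-SVP in the gas phase.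

And the two sides of the reaction, taken as relaxed molecules? For the whole step you get a reaction energy of -23.4 kcal/mol between the separate, relaxed molecules of the two sides, in electronic energy at B3LYP-D3(BJ)/def2-SVP in the gas phase. The first single point yields a reaction energy of -27.2 kcal/mol between the separate, relaxed molecules of the two sides, in electronic energy at M06-2X/6-311+G(d,p)//B3LYP-D3(BJ)/def2-SVP in the gas phase. The second yields a reaction energy of -26.2 kcal/mol between the separate, relaxed molecules of the two sides, in electronic energy at M06-2X/def2-TZVP//B3LYP-D3(BJ)/def2-SVP in the gas phase. The third yields a reaction energy of -24.5 kcal/mol between the separate, relaxed molecules of the two sides, in electronic energy at PBE0-D3(BJ)/def2-SVP//B3LYP-D3(BJ)/def2-SVP in the gas phase.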